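The ring where the bonds change holds six reacting atoms at the saddle point, and the step behind it is `CC(=O)[C:1](=[CH2:2])[CH2:3][CH2:4][CH3:5]>>[CH2:5]=[CH2:4].CC(=O)[C:1]([CH3:2])=[CH2:3]`. In this step, as in every member of its class, a carbon-hydrogen bond forms, a carbon-carbon bond breaks, a carbon-hydrogen bond breaks, two carbon-carbon single bonds become double bonds and a carbon-carbon double bond becomes a single bond; the members are steps that start from one molecule, all from two public data sets and recomputed here. Of a structure only the changing bonds, and which of them have an atom in common, decide on membership; 10 non-hydrogen atoms is the largest member's size. Note to self: start with the left side of the arrow, an open-chain ketone branched at C1. C1 carries three things: the acetyl group, a double bond to the methylene end C2, and a single bond to C3. The carbonyl carbon of the acetyl group is bonded directly to C1 and has no label. C3, C4 and C5 make up a propyl chain, with C3 and C4 as methylene carbons and C5 as its methyl end. H5 is one of the three hydrogens on C5. Now the bonds, all in the same step. The C5-H5 bond breaks and the new C2-H5 bond forms. The C3-C4 bond breaks, the one carbon-carbon bond lost outright, and this splits the chain into two pieces. C4-C5 rises to a double bond. C1-C3 rises to a double bond. C1-C2 drops to a single bond. New on the right side of the arrow: ethene, built from C4 and C5, each now a methylene end, and a second ketone in which C2 is a methyl carbon bearing the former H5 and C3 is the methylene end double-bonded to C1. Measured from the minimum at the reactant end of the path, the two barriers share one level, B3LYP-D3(BJ)/def2-SVP, which also gave geometries and harmonic frequencies; the gas counts as ideal, 1 atm, 298.15 K; in this class one molecule passes through the saddle point. From electronic to Gibbs free energy a barrier adds three changes: zero-point energy, thermal enthalpy, and entropy times minus the temperature. This step has an electronic barrier of 53.5 kcal/mol; in free energy it stands at 50.2 kcal/mol: a correction of -3.3 kcal/mol. In the 41 steps counted for this class the median correction is -3.9 kcal/mol, four in five from -5.4 kcal/mol to -2.7 kcal/mol; this step's correction lies inside that range. To estimate a further step of this class, take 3.9 kcal/mol off its electronic barrier and expect to be within 1.5 kcal/mol, as for at least four in five counted steps. The rule's answer for this step is 49.6 kcal/mol, the calculated barrier 50.2 kcal/mol; they part by 0.6 kcal/mol: inside the margin.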